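`CC[CH2:2][S:5][S@@:8](C)=[O:4]`

The ring in which the bonds change holds five atoms at the transition state, H2, C2, S5, S8 and O4, in the reaction `CC[CH2:2][S:5][S@@:8](C)=[O:4]>>CC[CH:2]=[S:5].C[S:8][OH:4]`. The step drawn here, read from left to right, is a syn elimination of a thiosulfinate over five centres, giving a thiocarbonyl compound and a sulfenic acid. On the left stands one molecule, the thiosulfinate `CC[CH2:2][S:5][S@@:8](C)=[O:4]`, in which S5 links the carbon C2 of a propyl chain to S8, the sulfur that carries the oxygen O4. On the right stand two molecules: the thiocarbonyl compound `CC[CH:2]=[S:5]`, which holds C2 and S5, and the sulfenic acid `C[S:8][OH:4]`, which holds S8, O4 and H2. The new bond is H2-O4, which places the hydrogen on oxygen. Gone are H2-C2, the carbon-hydrogen bond, and S5-S8, the sulfur-sulfur bond that joined the two product fragments. C2-S5 rises to a double bond. S8-O4 drops to a single bond. An ethyl group stands on C2 and a methyl group on S8. The reactant is drawn with a defined configuration at S8; the sulfenic acid is drawn with none at that sulfur. A reaction energy here is the product side's energy less the reactant side's, taken between the separate, relaxed molecules of the two sides; throughout this class one molecule becomes two; energies, geometries and harmonic frequencies alike come from B3LYP-D3(BJ)/def2-SVP, gas phase. In electronic energy the reaction energy is 16.5 kcal/mol, with zero-point energy 14.2 kcal/mol: this step's correction comes to -2.3 kcal/mol. Splitting one molecule into two turns some vibrations into free motion; each vibration holds zero-point energy even at absolute zero, and the product side carries less of that energy. Class aside, over 8,144 computed steps in which one molecule becomes two, none larger than 24 non-hydrogen atoms, the median of the corrections is -3.8 kcal/mol and four in five fall between -5.0 kcal/mol and -2.4 kcal/mol; where no class is known, take 3.8 kcal/mol off the electronic reaction energy and keep a margin of 1.4 kcal/mol. Narrowed to this class (83 counted steps) the median correction is -2.5 kcal/mol and four in five fall between -2.8 kcal/mol and -2.0 kcal/mol; this step's own correction lies inside that range. For a further step of the class: take 2.5 kcal/mol off its electronic reaction energy to obtain the one with zero-point energy; margin 0.5 kcal/mol, that range's farthest reach from its median; what the margin covers is the correction's spread, not the error of a reaction energy. Worked on this step, the rule by the count of molecules gives 12.7 kcal/mol; computed: 14.2 kcal/mol; 1.5 kcal/mol apart, outside the count's margin of 1.4 kcal/mol. The class's rule, worked likewise: 16.5 kcal/mol less 2.5 kcal/mol gives 14.0 kcal/mol, 0.2 kcal/mol from the computed 14.2 kcal/mol, inside the class's margin of 0.5 kcal/mol; the nearer estimate is the class's.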